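I start at the reactant end of the path, with the two molecules as drawn. Here is the step: `C[c:2]1nc[cH:1][n:8][n:6]1.c1csc([C:4]#[CH:7])c1>>C[c:2]1nc[cH:1][cH:7][c:4]1-c1cccs1.[N:8]#[N:6]`. The step drawn here, read from left to right, is a Diels-Alder reaction of a triazine or pyridazine with an alkyne in which dinitrogen leaves in the same kinetic step. From the saddle point the path followed at this level leads down to the aromatic ring and dinitrogen and passes the bicyclic adduct's geometry without stopping at a minimum.

I read the first partner. It is a six-membered ring with three nitrogen atoms. C2 carries the methyl group and is bonded to N6. C1 carries a hydrogen and is bonded to N8. N6 and N8 are bonded to each other. Now the second partner. C4 carries the five-membered sulfur ring, C7 carries a hydrogen, and a triple bond joins them.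

I commit to the bookkeeping. Two bonds form: C2-C4 and C1-C7. Two bonds break: C2-N6 and N8-C1. N6 and N8 leave as dinitrogen. The drawn product holds a six-membered ring with one nitrogen atom. The methyl group and the sulfur ring stand on neighbouring atoms of it.

I fix my terms now. Unless something else is named, barriers are counted from the complex of the two partners and given in electronic energy, in the gas phase, at B3LYP-D3(BJ)/def2-SVP. By bond order is meant the Wiberg bond order in the IAO basis.

Where does the transition state lie? 16% of the stretch of the path in which the bonds change lies before the transition state. The calculation finds a barrier of 25.9 kcal/mol above the complex of the two partners, in electronic energy at B3LYP-D3(BJ)/def2-SVP in the gas phase for that saddle point. Beside that number stands a barrier of 30.7 kcal/mol above the complex of the two partners, in electronic energy at ωB97M-V/def2-TZVP//B3LYP-D3(BJ)/def2-SVP in the gas phase.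

How far have the four bonds changed at that point? The four forming and breaking bonds have made 20% of their change in bond order at the transition state, on average: by that measure (under 40% early, over 60% late) it is early; where it lies on the way, in per cent of the stretch, is another measure. Which of the two new bonds has come further at the transition state? C1-C7 is further along than C2-C4 at the transition state. And on C2, how do C2-C4 and C2-N6 stand against each other there? C2-C4 and C2-N6 are about equally far along at the transition state.

I move on along the path and look at C1-C7 and C2-C4 again. At 24% of the stretch of the path in which the bonds change, the electronic energy at B3LYP-D3(BJ)/def2-SVP in the gas phase is 22.0 kcal/mol above the complex of the two partners, with C2-C4 at 2.42 Å (bond order 0.31), C1-C7 at 1.71 Å (0.76), C2-N6 at 1.40 Å (1.18), N8-C1 at 1.44 Å (1.05).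

Do the bonds change together or one after the other? Along the path C1-C7 changes before C2-C4, and along the path C2-N6 lags behind C2-C4. I put numbers on the two new bonds. C1-C7 reaches half of its change at 23% of the stretch of the path in which the bonds change, and C2-C4 reaches half of its change at 40% of that stretch. Then the two breaking bonds. Along the path N8-C1 and C2-N6 change together. The path runs in two stages through a single transition state, with no minimum between them.

I go on to C2-N6 and N8-C1, the two bonds to nitrogen that break. At 76% of the stretch of the path in which the bonds change, the electronic energy at B3LYP-D3(BJ)/def2-SVP in the gas phase is 23.2 kcal/mol below the complex of the two partners, with C2-C4 at 1.48 Å (bond order 1.09), C1-C7 at 1.45 Å (1.18), C2-N6 at 1.83 Å (0.49), N8-C1 at 1.86 Å (0.48). At 76% of that stretch the path is not yet at its end: the energy there lies 68.3 kcal/mol above the minimum at the product end of the path. The calculation gives a reaction energy that comes to -91.5 kcal/mol between the minima at the two ends of the path, in electronic energy at B3LYP-D3(BJ)/def2-SVP in the gas phase.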